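One bond has to break in `C[C:4]1(C)[O:9][CH:6]=[C:7]1c1cccc(C(F)(F)F)c1>>C[C:4](C)=[C:7](c1cccc(C(F)(F)F)c1)[CH:6]=[O:9]`: O9-C4. Nothing has to be joined that was apart. In the drawing, O9-C6 rises to a double bond, C7-C4 rises to a double bond, and C6-C7 drops to a single bond. The reactant carries a four-membered ring, and that ring is gone from the product. C4 bears two methyl groups, and C7 bears a benzene ring with a trifluoromethyl group. The step drawn here, read from left to right, is a four-electron ring opening of a 2H-oxete.

How high is the saddle point between these two structures? And when one saddle point can be quoted as several numbers, which of them is meant by the barrier? Which kind of energy is used, and from where is the count begun?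

To fix a common footing, unless something else is named, an energy here is an electronic energy at ωB97M-V/def2-TZVP on geometries from B3LYP-D3(BJ)/def2-SVP in the gas phase, and a barrier is counted from the reactant at its lowest located minimum. On that footing, the calculation gives the ring opening a barrier of 28.0 kcal/mol in electronic energy above the reactant at its lowest located minimum at ωB97M-V/def2-TZVP//B3LYP-D3(BJ)/def2-SVP in the gas phase.

Now the kinds of energy, one at a time. Zero-point energy is the vibrational energy that a molecule keeps even in its lowest vibrational state. Going from electronic energy to electronic energy with zero-point energy at B3LYP-D3(BJ)/def2-SVP in the gas phase lowers the barrier, counted from the reactant at its lowest located minimum, by 1.8 kcal/mol. With this term in place, the step has a barrier of 26.2 kcal/mol in electronic energy with zero-point energy above the reactant at its lowest located minimum at ωB97M-V/def2-TZVP//B3LYP-D3(BJ)/def2-SVP in the gas phase. The next entry on the ladder is a barrier of 26.2 kcal/mol in enthalpy above the reactant at its lowest located minimum at ωB97M-V/def2-TZVP//B3LYP-D3(BJ)/def2-SVP in the gas phase. Beyond it, the ring opening shows a barrier of 26.2 kcal/mol in free energy (harmonic, 1 atm) above the reactant at its lowest located minimum at ωB97M-V/def2-TZVP//B3LYP-D3(BJ)/def2-SVP in the gas phase.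

What of the treatment of the low modes? The computed value for this choice is a barrier of 26.1 kcal/mol in free energy (low modes after Grimme, 1 atm) above the reactant at its lowest located minimum at ωB97M-V/def2-TZVP//B3LYP-D3(BJ)/def2-SVP in the gas phase. Going from electronic energy to free energy (low modes after Grimme, 1 atm) at B3LYP-D3(BJ)/def2-SVP in the gas phase lowers the barrier, counted from the reactant at its lowest located minimum, by 1.9 kcal/mol. The standard state is the last setting on this ladder. With the other standard state, the harmonic treatment gives a barrier of 26.2 kcal/mol in free energy (harmonic, 1 M) above the reactant at its lowest located minimum at ωB97M-V/def2-TZVP//B3LYP-D3(BJ)/def2-SVP in the gas phase, and the low-mode treatment gives a barrier of 26.1 kcal/mol in free energy (low modes after Grimme, 1 M) above the reactant at its lowest located minimum at ωB97M-V/def2-TZVP//B3LYP-D3(BJ)/def2-SVP in the gas phase.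

All of these counts begin at the reactant at its lowest located minimum. The path also has a minimum at its reactant end, and this is a starting point of its own. Counted from there, the ring opening has a barrier of 28.0 kcal/mol in electronic energy above the minimum at the reactant end of the path at ωB97M-V/def2-TZVP//B3LYP-D3(BJ)/def2-SVP in the gas phase.

Where does the step lead? It leads to `C[C:4](C)=[C:7]([CH:6]=[O:9])c1cccc(C(F)(F)F)c1`, with O9 now in a carbonyl group on C6.

The step has a -16.3 kcal/mol reaction energy in electronic energy between the minima at the two ends of the path at ωB97M-V/def2-TZVP//B3LYP-D3(BJ)/def2-SVP in the gas phase.

It also has a -18.6 kcal/mol reaction energy in electronic energy between the minima at the two ends of the path at B3LYP-D3(BJ)/def2-SVP in the gas phase.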